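When you put a different group on the ring carbon that has to take the new carbon-carbon bond, what else moves along with the height of the barrier?

Take the reaction as drawn for the member that bears a methoxy group: `CO[C:5]1=[CH:7][CH:2]=[CH:3]C1.FC(F)[CH:1]=[O:9]>>CO[C@@:5]12C[C@@H:3]([CH:2]=[CH:7]1)[O:9][C@H:1]2C(F)F`. A five-membered ring with two double bonds, `COC1=CC=CC1`, meets the aldehyde `O=CC(F)F`, and the bicyclic product `CO[C@]12C=C[C@H](C1)O[C@H]2C(F)F` comes out.

Read the labels and the changes are plain. Two bonds form: C5-C1 joins one end of the diene to the carbonyl carbon, and C3-O9 joins the other end of the diene to the carbonyl oxygen. The carbonyl bond C1-O9 drops to a single bond. Inside the diene, C5-C7 drops to a single bond, C2-C3 drops to a single bond, and C7-C2 rises to a double bond. The atoms C5, C7, C2, C3, O9 and C1 make up the ring of six atoms at the transition state. The methylene carbon that links C5 and C3 stays as it is and ends as a one-carbon bridge across the new ring. In the product, C5 has four neighbours other than hydrogen: the varied group, C1, C7 and that bridging carbon. C5 and C1 are neighbours in the product, so the varied group and the difluoromethyl group end up on adjacent carbons.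

What changes from member to member is one group, and it stands on C5. Four dienes go in: `COC1=CC=CC1` with methoxy, `CC1=CC=CC1` with methyl, `ClC1=CC=CC1` with chloro and `CCC1=CC=CC1` with ethyl. The aldehyde partner is the same throughout. The varied group sits directly on a reacting atom, the diene carbon that bonds to C1.

Drawn out, the members sort by the atom attached to C5. Methyl and ethyl attach through carbon, and ethyl adds one carbon out beyond that atom. Methoxy attaches through oxygen, with a methyl beyond it, and chloro is a single chlorine atom on C5. The ring at the transition state has six atoms in all four, and the atoms taking up the new bonds carry the same labels in each.

That raises two questions for anyone planning such a ring closure. Does the split between carbon groups and the other two show up in the barriers? And does the extra carbon of ethyl count for anything?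

Energies enter now, and one convention covers them: unless the sentence names something else, read every energy as electronic energy at ωB97M-V/def2-TZVP on geometries from B3LYP-D3(BJ)/def2-SVP in the gas phase and every barrier as measured from the separated molecules.

How high is the climb for each member? In rising order of the barrier in electronic energy above the separated molecules at ωB97M-V/def2-TZVP//B3LYP-D3(BJ)/def2-SVP in the gas phase: the methyl member, 12.8 kcal/mol, and the ethyl member, 12.9 kcal/mol, about the same; the chloro member, 14.9 kcal/mol, and the methoxy member, 15.6 kcal/mol, about the same. Across the four, the calculation spans a range of 2.8 kcal/mol between the lowest and the highest value of the barrier in electronic energy above the separated molecules at ωB97M-V/def2-TZVP//B3LYP-D3(BJ)/def2-SVP in the gas phase in the series.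

Next I look at the transition state itself, one quantity at a time. How long is the forming C5-C1 bond there? The optimised structures have C5-C1 measuring 1.97 Å at the transition state of the methoxy member, and beside it C5-C1 measuring 1.99 Å at the transition state of the methyl member. The two remaining dienes give C5-C1 measuring 1.99 Å at the transition state of the chloro member and C5-C1 measuring 1.99 Å at the transition state of the ethyl member.

Bond orders come next, and bond orders are Wiberg bond orders in the IAO basis, at B3LYP-D3(BJ)/def2-SVP. How far has each new bond come at that point? With the methoxy group on C5, C5-C1 stands at 52% of its change in bond order at the transition state of the methoxy member, and C3-O9 stands at 40% of its change in bond order. With the methyl group on C5, C5-C1 stands at 51% of its change in bond order at the transition state of the methyl member, and C3-O9 stands at 36% of its change in bond order. Two members remain: the two forming bonds have made 43% of their change in bond order on average at the transition state of the chloro member, and the two forming bonds have made 43% of their change in bond order on average at the transition state of the ethyl member.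

How evenly do the two bonds change, put as one figure, the synchronicity? The calculation assigns a synchronicity of 0.88 at the transition state of the methoxy member and a synchronicity of 0.83 at the transition state of the methyl member. The other pair carries a synchronicity of 0.83 at the transition state of the chloro member and a synchronicity of 0.83 at the transition state of the ethyl member.

Where on the path does the saddle point stand? The transition state is central in all four members.

One quantity remains: the energy of the whole step, from the two separate starting molecules to the separate product. In rising order of the reaction energy in electronic energy between the separate, relaxed molecules of the two sides at ωB97M-V/def2-TZVP//B3LYP-D3(BJ)/def2-SVP in the gas phase: the ethyl member, -18.6 kcal/mol, and the methyl member, -18.6 kcal/mol, about the same; the chloro member, -17.3 kcal/mol; the methoxy member, -13.7 kcal/mol.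

Does the reaction energy go along with the barrier here?

Among the four members, in every pair that differs in both, the lower barrier in electronic energy above the separated molecules at ωB97M-V/def2-TZVP//B3LYP-D3(BJ)/def2-SVP in the gas phase goes with the lower reaction energy between the separate, relaxed molecules of the two sides.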